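Which bonds change in `C[C:9]1=[C:1](c2ccc(C#N)cc2)[CH2:5][CH:10]=[CH:8][CH2:11]1>>C[c:9]1[c:1](-c2ccc(C#N)cc2)[cH:5][cH:10][cH:8][cH:11]1.[H][H]`, and how does the correction to the barrier of this step stand among those of its class?

The step drawn here, read from left to right, is a loss of dihydrogen from a cyclohexa-1,4-diene to an arene.

The bond to be made is H5-H11, and the bonds to be broken are H5-C5 and C11-H11. One bond forms and two break, and both departing hydrogens come from ring carbons of the one reactant molecule.

The reactant holds a six-membered carbon ring, read round as C9, C1, C5, C10, C8, C11 and back to C9. Its two double bonds are C1-C9 and C8-C10. C5 lies between C1 and C10, and C11 lies between C8 and C9, so each double bond is separated from the other on both sides by a saturated carbon. C5 and C11 are the two methylene carbons of the ring, opposite each other. Each bears two hydrogens: H5 is one of the pair on C5, and H11 is one of the pair on C11.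

C9 bears a methyl group. C1, its neighbour across the double bond, bears a phenyl ring with a cyano group in the para position. C10 and C8 each bear one hydrogen. No bond of the phenyl ring or of the cyano group changes.

All six ring bonds change in order. The four single ring bonds, C5-C1, C5-C10, C9-C11 and C11-C8, gain double-bond character, and C1-C9 and C8-C10 drop in bond order.

The products are dihydrogen, held by the new H5-H11 bond, and `C[c:9]1[cH:11][cH:8][cH:10][cH:5][c:1]1-c1ccc(C#N)cc1`, in which the six-membered ring is now an arene: C5 and C11 each bear one hydrogen, and the methyl group and the cyanophenyl group stand on neighbouring ring carbons.

Counted from the reactant at its lowest located minimum; in this class one molecule passes through the saddle point; all at B3LYP-D3(BJ)/def2-SVP, geometries and harmonic frequencies too, as an ideal gas at 298.15 K and 1 atm. The Gibbs free energy of activation is the electronic barrier plus the changes in zero-point energy and thermal enthalpy, plus the entropy term, which is minus the temperature times the change in entropy. The barrier goes from 45.6 kcal/mol in electronic energy to 42.1 kcal/mol in free energy: by -3.5 kcal/mol. 74 reactions of the class are counted: their median correction is -4.0 kcal/mol, and four of five run from -4.3 kcal/mol to -3.5 kcal/mol; here it lies at the upper end of that range. Taking 4.0 kcal/mol off the electronic barrier of each of these reactions gave the one in free energy to within 0.5 kcal/mol in at least four cases in five: the margin to keep. What the median correction gives here, 41.6 kcal/mol, misses the computed 42.1 kcal/mol by 0.5 kcal/mol: inside the margin.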